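`CN(C)C(=O)[C@]1(C)C[C@H:8]2[C:9](=O)[O:2][C@@H:7]1[CH:1]=[CH:5]2>>O=[C:9]=[O:2].CN(C)C(=O)[C@]1(C)C[CH:8]=[CH:5][CH:1]=[CH:7]1`

`CC1(C)C[C@H:8]2[C:9](=O)[O:2][C@@H:7]1[CH:1]=[CH:5]2>>O=[C:9]=[O:2].CC1(C)C[CH:8]=[CH:5][CH:1]=[CH:7]1`

The two reactions drawn here belong to one class: read from left to right, each is a retro-Diels-Alder loss of carbon dioxide from the bicyclic adduct of a 2-pyrone and an alkene.

One group separates the two drawings: the dimethylcarbamoyl member has a dimethylcarbamoyl group on a ring carbon where the methyl member has a methyl group. That carbon bears no hydrogen and no label, and it carries a second methyl group in both members. Its ring neighbours are C7 and a methylene carbon, and the methylene carbon is joined to C8. The changed group therefore sits next to a reacting atom, C7, and stands on no atom that gains or gives up a bond.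

Each reactant is a bicyclic molecule with C7 and C8 as bridgeheads. Three bridges of two atoms each link them: the ring ester through O2 and C9, the alkene through C1 and C5, and the saturated bridge through the substituted carbon and the methylene carbon.

The bond changes are the same in both members. Two bonds break, C8-C9 and C7-O2, and no new bond forms between atoms that were apart. C8-C5 rises to a double bond, C1-C7 rises to a double bond, C5-C1 drops to a single bond, and O2-C9 rises to a double bond.

The products are carbon dioxide, built from C9 and its two oxygens, and a cyclohexadiene, a six-membered carbon ring with two double bonds that keeps the substituted carbon intact.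

The two barriers have the same kind of zero: the reactant at its lowest located minimum; the geometries come from B3LYP-D3(BJ)/def2-SVP for both levels; the kind of energy and the medium stay the same throughout: electronic energy, in the gas phase; a gap is called only where it is larger than 1.0 kcal/mol.

The dimethylcarbamoyl member's barrier stands at 34.7 kcal/mol and the methyl member's at 32.4 kcal/mol at B3LYP/def2-SVP: the methyl member has the lower barrier, by 2.3 kcal/mol.

For the dimethylcarbamoyl member the barrier at B3LYP-D3(BJ)/def2-SVP is 34.6 kcal/mol, for the methyl member it is 32.1 kcal/mol, a gap of 2.5 kcal/mol with the methyl member as the lower.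

From B3LYP/def2-SVP to B3LYP-D3(BJ)/def2-SVP the dimethylcarbamoyl member's barrier moves by -0.1 kcal/mol and the methyl member's by -0.3 kcal/mol; the gap, the methyl member's barrier less the dimethylcarbamoyl member's, goes from -2.3 kcal/mol to -2.5 kcal/mol: a move of 0.2 kcal/mol.

Among 115 counted pairs that 117 reactions of the class form, the sizes of the moves have these medians: 0.3 kcal/mol for a barrier, 0.2 kcal/mol for a gap; for eight of ten gaps the move is 0.3 kcal/mol or less; taken over the 28 pairs whose gap is called at B3LYP/def2-SVP: the same order at B3LYP-D3(BJ)/def2-SVP in 23, the other order in none, too close to call in 5; this pair is among those counted.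

Where a further pair of the class comes in, the estimate of the gap at B3LYP-D3(BJ)/def2-SVP is the gap at B3LYP/def2-SVP, to within 0.3 kcal/mol in eight cases of ten; against a gap's 0.2 kcal/mol, a barrier's own median move is 0.3 kcal/mol: more, but not twice as much; how true either level is lies outside these numbers.

This pair's own move of the gap, 0.2 kcal/mol, lies within the 0.3 kcal/mol that covers eight cases of ten; the pair's order holds: the methyl member has the lower barrier at B3LYP/def2-SVP and at B3LYP-D3(BJ)/def2-SVP.

How often such an estimate holds was counted on some computed cases of the class; for further cases it may hold less often.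

On the same geometries the more reliable ωB97M-V/def2-TZVP gives barriers of 42.8 kcal/mol for the dimethylcarbamoyl member and 39.1 kcal/mol for the methyl member.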